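`COC(=O)Oc1cccc[c:2]1[N+:6]#[C-:9]`

A: C2-C9 forms and C2-N6 breaks in `COC(=O)Oc1cccc[c:2]1[N+:6]#[C-:9]>>COC(=O)Oc1cccc[c:2]1[C:9]#[N:6]`.

B: Nothing else changes?

A: Nothing else as drawn. The six-membered ring keeps its atoms: C2 and five further carbons, one of them right next to C2 and bearing the oxygen of a methyl carbonate group. That oxygen leads to a carbonyl carbon, and a second oxygen leads on to the methyl group. This chain has the same bonds on both sides of the arrow.

B: Then name the step.

A: As drawn, from left to right, this step is a rearrangement of an isocyanide to a nitrile.

B: Take me through the atoms at the reacting end of the molecule.

A: On the left, C2 carries N6, and N6 is triple-bonded to the terminal C9. N6 has a formal plus charge and C9 a formal minus charge. On the right, C2 carries C9, and C9 is triple-bonded to the terminal N6. Neither atom has a formal charge there. The pair of atoms stays joined in both drawings and changes the end by which it hangs on the ring.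

B: So one ring carbon has to exchange one neighbour for the other, and those two neighbours are bonded to each other on both sides. That leaves me with three questions. How high is the climb? Where on the path does the transition state lie? And do C2-C9 and C2-N6 change together or one after the other?

A: Then we need our conventions. For the energies, barriers are counted from the minimum at the reactant end of the path; unless something else is named they are given in electronic energy, in the gas phase, at B3LYP-D3(BJ)/def2-SVP. For the two bonds, bond orders are Wiberg bond orders in the IAO basis.

B: Start on the climb, then. What does the molecule look like around C2 partway up?

A: At C2 there are two distances to watch, one to C9 and one to N6. 27% into the stretch of the path in which the bonds change, the electronic energy at B3LYP-D3(BJ)/def2-SVP in the gas phase stands at 32.3 kcal/mol above the minimum at the reactant end of the path; C2-C9 is 2.00 Å long (bond order 0.21), C2-N6 is 1.48 Å long (0.86).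

B: Now the order of the two bonds. Where on the path does each reach the midpoint of its change?

A: C2-C9 reaches half of its change at 52% of the stretch of the path in which the bonds change, and C2-N6 reaches half of its change at 57% of that stretch.

B: And the top of the climb?

A: The transition state lies at 64% of that stretch. Judged by how far the bond changes have come, the transition state is late.

B: How high is that top?

A: The climb comes out as a barrier in electronic energy above the minimum at the reactant end of the path at B3LYP-D3(BJ)/def2-SVP in the gas phase that comes to 41.6 kcal/mol. Next to it stands a barrier in electronic energy above the minimum at the reactant end of the path at ωB97M-V/def2-TZVP//B3LYP-D3(BJ)/def2-SVP in the gas phase that comes to 36.9 kcal/mol.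

B: Does the path pause anywhere on the way?

A: The path has a single stage.

B: Then take the other side of the top. What remains of the link from C2 to N6, and how does the link to C9 look there?

A: Look again at the two distances at C2. 97% into the stretch of the path in which the bonds change, the electronic energy at B3LYP-D3(BJ)/def2-SVP in the gas phase stands at 22.9 kcal/mol above the minimum at the reactant end of the path; C2-C9 is 1.49 Å long (bond order 0.99), C2-N6 is 2.19 Å long (0.06). The point at 97% of that stretch is not the path's end: its energy stands 43.0 kcal/mol above the minimum at the product end of the path. The step has a reaction energy of -20.1 kcal/mol in electronic energy between the minima at the two ends of the path at B3LYP-D3(BJ)/def2-SVP in the gas phase.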